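Before any number, the structures: `O=C[C:6](/[CH:4]=[CH:8]/CCCC[CH:5]=[CH2:9])=[CH2:1]>>O=C[C:6]1=[CH:4][C@@H:8]2CCCC[C@H:5]2[CH2:9][CH2:1]1`. C6 carries the aldehyde group and stands between C4 and the methylene end C1. C4 is double-bonded to C8, and C8 carries a chain of four methylene groups that runs to C5. C5 is double-bonded to C9, a second methylene end. The aldehyde group is thus the one substituent on the carbons C1, C6, C4 and C8 apart from the chain, and the chain joins C8 to C5.

What has to change on the way from left to right? Two bonds form, C8-C5 and C1-C9. C8-C5 closes a six-membered ring with the four methylene groups of the chain. C1-C9 closes a second six-membered ring, which runs through C6, C4, C8 and C5. C4-C6 rises to a double bond. C6-C1 drops to a single bond; C8-C4 drops to a single bond; C5-C9 drops to a single bond. As drawn, from left to right, this step is an intramolecular Diels-Alder reaction.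

A sceptic asks next where the computed structures come from. The saddle point and the minima on both sides were optimised at B3LYP-D3(BJ)/def2-SVP, and every other level named here is a single point on those geometries. At that saddle point the ring fusion is trans.

Two things stay open. How high is the barrier? And how far does that number depend on the level that delivers it? Unless something else is named, an energy here is an electronic energy at B3LYP-D3(BJ)/def2-SVP in the gas phase and a barrier is counted from the reactant at its lowest located minimum.

Each barrier belongs to a level, and its name has to stay attached to it. Ask, then, what each other level does to the barrier on these structures, one level at a time. What does the first single point make of it? Set against B3LYP-D3(BJ)/def2-SVP, B3LYP/6-31G(d)//B3LYP-D3(BJ)/def2-SVP raises the barrier, counted from the reactant at its lowest located minimum, by 7.5 kcal/mol; both barriers are in electronic energy in the gas phase. What of a level that keeps the basis set of the geometry's own level and has another functional? Set against B3LYP-D3(BJ)/def2-SVP, PBE0-D3(BJ)/def2-SVP//B3LYP-D3(BJ)/def2-SVP lowers the barrier, counted from the reactant at its lowest located minimum, by 1.7 kcal/mol; both barriers are in electronic energy in the gas phase. And that same functional on the next basis set? Set against B3LYP-D3(BJ)/def2-SVP, PBE0-D3(BJ)/def2-TZVP//B3LYP-D3(BJ)/def2-SVP moves the barrier, counted from the reactant at its lowest located minimum, by 0.1 kcal/mol: the two values count as about the same; both barriers are in electronic energy in the gas phase.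

Those are differences, and a careful reader wants the barriers themselves. Keeping the structures of the saddle point and of the minima on both sides as B3LYP-D3(BJ)/def2-SVP gave them, the barrier in electronic energy above the reactant at its lowest located minimum in the gas phase is 18.8 kcal/mol at B3LYP-D3(BJ)/def2-SVP, 26.3 kcal/mol at B3LYP/6-31G(d), 17.1 kcal/mol at PBE0-D3(BJ)/def2-SVP and 18.9 kcal/mol at PBE0-D3(BJ)/def2-TZVP.

One question remains: how do the two ends of the path stand to each other at each of these levels? The geometry's own level has a reaction energy of -46.8 kcal/mol between the reactant and the product, each at its lowest located minimum, in electronic energy at B3LYP-D3(BJ)/def2-SVP in the gas phase. The first single point brings a reaction energy of -40.3 kcal/mol between the reactant and the product, each at its lowest located minimum, in electronic energy at B3LYP/6-31G(d)//B3LYP-D3(BJ)/def2-SVP in the gas phase. Next comes a reaction energy of -57.2 kcal/mol between the reactant and the product, each at its lowest located minimum, in electronic energy at PBE0-D3(BJ)/def2-SVP//B3LYP-D3(BJ)/def2-SVP in the gas phase. Last stands a reaction energy of -51.9 kcal/mol between the reactant and the product, each at its lowest located minimum, in electronic energy at PBE0-D3(BJ)/def2-TZVP//B3LYP-D3(BJ)/def2-SVP in the gas phase.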